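The tert-butyl member is `CO[C:2]([O:3][CH2:8][C:4](C(C)(C)C)=[CH2:1])=[S:7]>>CO[C:2](=[O:3])[S:7][CH2:1][C:4](C(C)(C)C)=[CH2:8]` and the phenyl member is `CO[C:2]([O:3][CH2:8][C:4](c1ccccc1)=[CH2:1])=[S:7]>>CO[C:2](=[O:3])[S:7][CH2:1][C:4](c1ccccc1)=[CH2:8]`.

Each of the two reactions drawn here, read from left to right, is a [3,3] rearrangement of an O-allylic thiono compound to the S-allylic thiolo compound, drawn as one step.

Same in both: C2 carries a methoxy group, a double bond to S7 and a single bond to O3. O3 is bonded to the methylene carbon C8, C8 to C4, and C4 is double-bonded to the terminal methylene carbon C1. Follow the chain S7, C2, O3, C8, C4, C1 and note its two ends, S7 and C1. Those ends are what get joined: in both members, S7-C1 forms and O3-C8 breaks. In the same step, C2-O3 rises to a double bond, S7-C2 drops to a single bond, C8-C4 rises to a double bond and C4-C1 drops to a single bond. The one group that differs sits on C4: a tert-butyl group in the tert-butyl member, a phenyl ring in the phenyl member. C4 gets no new bond to a new partner and keeps all its neighbours, and it is directly bonded to both C8 and C1, the two carbons where a bond breaks or forms. Each product has C2 as a carbonyl carbon bearing the methoxy group and S7, with S7 bonded to C1, and a double bond from C4 to C8, which is now the terminal methylene carbon.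

No structure is optimised anew for the other kind of energy: geometries and harmonic frequencies are those of B3LYP-D3(BJ)/def2-SVP; the numbers compared are barriers at B3LYP-D3(BJ)/def2-SVP in the gas phase; no lower barrier is named where the two lie within 1.0 kcal/mol; the zero of both barriers is the reactant at its lowest located minimum; a free energy here means 298.15 K and an ideal gas at 1 atm for every molecule.

The barriers in electronic energy are 25.9 kcal/mol for the tert-butyl member and 23.7 kcal/mol for the phenyl member: the phenyl member has the lower barrier, by 2.2 kcal/mol.

In free energy one finds a barrier of 25.4 kcal/mol for the tert-butyl member and of 23.4 kcal/mol for the phenyl member; between the two lies a gap of 2.0 kcal/mol, the phenyl member being the lower.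

The change from electronic energy to free energy moves the tert-butyl member's barrier by -0.5 kcal/mol and the phenyl member's by -0.3 kcal/mol; with its sign, as the phenyl member's barrier less the tert-butyl member's, the gap reads -2.2 kcal/mol and then -2.0 kcal/mol: a move of 0.2 kcal/mol.

With 143 pairs of 121 reactions of this class counted, 0.8 kcal/mol is the median size of a barrier's move and 0.5 kcal/mol that of a gap's; eight of ten gaps move by 1.1 kcal/mol or less; counted over the 79 pairs whose gap is called in electronic energy: the same order in free energy in 61, the other order in none, too close to call in 18; the count takes in this pair too.

With a further pair of the class in view, the gap in electronic energy stands for the gap in free energy, give or take 1.1 kcal/mol in eight cases of ten; a single barrier moves further, though by less than twice as much: 0.8 kcal/mol in the median against 0.5 kcal/mol; these numbers are on the change of the kind of energy alone, not on how true the harmonic treatment is.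

This pair's gap moves by 0.2 kcal/mol, within the allowance of 1.1 kcal/mol; the order of the two holds, with the phenyl member the lower in electronic energy as in free energy.

How often such an estimate holds was counted on some computed cases of the class; for further cases it may hold less often.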